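`C[c:1]1[n:7][c:3](C)[n:2](C)[c:6]1O`

What does replacing the hydrogen on N2 with a methyl group do to the barrier of this rearrangement?

Start with what the drawings give you. The methyl member is `C[c:1]1[n:7][c:3](C)[n:2](C)[c:6]1O` and the hydrogen member is `C[c:3]1[n:7][c:1](C)[c:6](O)[nH:2]1`. Each reactant is a five-membered ring. N2 carries the group that varies. One neighbour of N2, C3, bears a methyl group, and the other, C6, bears the hydroxyl group. C1 bears a methyl group as well, and N7 lies between C1 and C3. The step for the methyl member is `C[c:1]1[n:7][c:3](C)[n:2](C)[c:6]1O>>C[C:1]1(/[C:6](O)=[N:2]/C)[N:7]=[C:3]1C`. The N2-C3 bond breaks and C3-C1 forms. The product as drawn holds a three-membered ring. That ring consists of C1, N7 and C3, and N2 stays on C6 outside it. The change therefore sits directly on an atom that loses a bond.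

The forecaster reasoned that a methyl group between those two neighbours would raise the energy of the reactant. It reasoned that this burden would ease as N2-C3 lengthened. The forecaster expected a methyl group on nitrogen to be a better donor than hydrogen. It thought that the substituted nitrogen would tolerate the loss of ring delocalization somewhat better. The forecaster concluded that the methyl member would have the lower barrier. The forecaster guessed a gap between the two barriers as well.

For the energies, the level is ωB97M-V/def2-TZVP//B3LYP-D3(BJ)/def2-SVP in the gas phase and the energies are given in electronic energy, unless something else is named; a barrier is counted from the minimum at the reactant end of the path. The blind forecast that the methyl member would have the lower barrier does not hold: the barrier in electronic energy above the minimum at the reactant end of the path at ωB97M-V/def2-TZVP//B3LYP-D3(BJ)/def2-SVP in the gas phase for the methyl member, 93.8 kcal/mol, is higher than that for the hydrogen member, 90.5 kcal/mol. On the size of the gap, the blind forecast of 2.0 kcal/mol for the gap by which the methyl member would lie below the other, both barriers taken in electronic energy above the minimum at the reactant end of the path at ωB97M-V/def2-TZVP//B3LYP-D3(BJ)/def2-SVP in the gas phase, came out 5.3 kcal/mol too large. In the calculation, the barrier in electronic energy above the minimum at the reactant end of the path at ωB97M-V/def2-TZVP//B3LYP-D3(BJ)/def2-SVP in the gas phase of the methyl member lies 3.3 kcal/mol above that of the hydrogen member.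

Now look at the two transition states. The varied group stands on N2. The next bond to ask about is N2-C3. N2-C3 at the transition state of the methyl member, 2.12 Å, is shorter than that bond at the transition state of the hydrogen member, 2.17 Å. Both reacting bonds appear in lengths of 1.91 Å for C3-C1 and 2.12 Å for N2-C3 at the transition state of the methyl member and in lengths of 1.94 Å for C3-C1 and 2.17 Å for N2-C3 at the transition state of the hydrogen member.

For progress along each bond, by bond order is meant the Wiberg bond order in the IAO basis, at B3LYP-D3(BJ)/def2-SVP. The two members are about the same in the C3-C1 distance, the share of its change in bond order that C3-C1 has made and the share of its change in bond order that N2-C3 has made, all at the transition state. Within the methyl member, N2-C3 is further along than C3-C1 at the transition state of the methyl member. The other member reads the same way: at the transition state of the hydrogen member, N2-C3 is further along than C3-C1. On the position along the path, the transition state is central in both members.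

Where the step ends, the reaction energy in electronic energy between the minima at the two ends of the path at ωB97M-V/def2-TZVP//B3LYP-D3(BJ)/def2-SVP in the gas phase for the hydrogen member, 40.4 kcal/mol, is lower than that for the methyl member, 43.3 kcal/mol.

Finally, take the method used for the geometries, which gives a barrier for the methyl member of 95.7 kcal/mol in electronic energy above the minimum at the reactant end of the path at B3LYP-D3(BJ)/def2-SVP in the gas phase. Beside it stands a barrier for the hydrogen member of 93.2 kcal/mol in electronic energy above the minimum at the reactant end of the path at B3LYP-D3(BJ)/def2-SVP in the gas phase.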